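Bonds to break in `COc1ccccc1[C:7]1=[CH:6][C@@H:2](C)[O:1][C:9](=O)[CH2:8]1>>COc1ccccc1[C:7](/[CH:6]=[CH:2]/C)=[CH2:8].O=[C:9]=[O:1]`: C8-C9 and C2-O1.

As drawn, from left to right, this step is a retro-hetero-Diels-Alder loss of carbon dioxide from a 3,6-dihydro-2-pyranone to a diene.

Left side: one molecule, a six-membered cyclic ester with one double bond in the ring. O1 is its ring oxygen and C9 its carbonyl carbon. Right side: two molecules, an open-chain conjugated diene and carbon dioxide.

The two broken bonds cut the ring into two unequal pieces. C9 and O1 come away as one unit, carrying the carbonyl oxygen on C9, and that unit is the carbon dioxide. O1-C9 rises to a double bond, which gives C9 its second double bond to oxygen. The carbons C8, C7, C6 and C2 make up the chain of the diene. C8-C7 rises to a double bond, C6-C2 rises to a double bond, and C7-C6, the ring double bond of the left side, drops to a single bond. New bonds between atoms that were unconnected: none. Each new double bond lies on a connection already drawn on the left.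

At the reacting atoms: C8 is a ring methylene on the left and the methylene end of the diene on the right. C7 carries the aryl group, a phenyl ring with a methoxy group ortho to the point of attachment. C2 carries a methyl group and is a stereocentre on the left; that stereocentre is lost on the right, where the methyl group and C7 stand trans across C6-C2 as drawn.

For both reaction energies the reactant side's energy is taken off the product side's: a difference between the separate, relaxed molecules of the two sides; a single level serves throughout, B3LYP-D3(BJ)/def2-SVP in the gas phase, for geometries and harmonic frequencies too; throughout this class one molecule becomes two; free energies are for ideal gases at 298.15 K, each species at 1 atm.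

A correction of -15.2 kcal/mol leads from this step's reaction energy of 5.3 kcal/mol in electronic energy to -9.9 kcal/mol in free energy.

By itself the entropy term is -12.6 kcal/mol: each of the two products has translation and rotation of its own, where the one reactant had a single share; beside the entropy term stands -2.6 kcal/mol of zero-point energy and thermal enthalpy.

Class aside, over 8,144 computed steps in which one molecule becomes two, none larger than 24 non-hydrogen atoms, the median correction is -15.1 kcal/mol, four in five from -17.1 kcal/mol to -13.3 kcal/mol; without a class to go by, the estimate is the electronic reaction energy less 15.1 kcal/mol, give or take 2.0 kcal/mol. The margin is too narrow for some kinds of splitting, though, which take off about 18 kcal/mol.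

Set apart as this class, 492 counted steps show a median correction of -14.5 kcal/mol, with -15.2 kcal/mol to -13.7 kcal/mol for four in five; the step told here stands at the lower end of that range.

On a further step of the class the estimate of the reaction energy in free energy is its electronic reaction energy less 14.5 kcal/mol, give or take 0.8 kcal/mol, as far as that range reaches from the median; neither margin says how accurate a reaction energy is at this level: each measures the spread of the correction.

The coarser rule, worked on this step, gives -9.8 kcal/mol where the calculation has -9.9 kcal/mol: 0.1 kcal/mol apart, inside the coarser rule's margin of 2.0 kcal/mol.

By the class's median, 5.3 kcal/mol less 14.5 kcal/mol, the estimate for this step is -9.2 kcal/mol: a gap of 0.7 kcal/mol to the computed -9.9 kcal/mol, inside the class's margin of 0.8 kcal/mol; on this step the rule by the count of molecules is the closer of the two.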